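`[O:7]=[CH2:5].C=N[CH:2]([NH2:8])[CH2:1]C`

Look at C2 in `C=N[CH:2]([NH2:8])[CH2:1]C`. That one carbon carries an amino group through N8, a nitrogen that is doubly bonded on to a methylene end, an ethyl group attached through C1, and a hydrogen. The partner, `[CH2:5]=[O:7]`, offers a carbon-oxygen double bond, C5 to O7, with two hydrogens on C5.

Now read across the arrow. The ethyl group moves from C2 to C5: C1-C5 forms and C1-C2 breaks. The hydrogen H8 moves from N8 to O7: H8-N8 breaks and O7-H8 forms. C2-N8 rises to a double bond, and C5-O7 drops to a single bond. What comes out is `[H]/N=C/N=C` and `CCCO`.

The saddle point and the minima on both sides were optimised at B3LYP-D3(BJ)/def2-SVP, and at that saddle point the reacting atoms form a ring of six atoms. Every other level here is a single point on those geometries.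

Anyone planning around this step has three questions. How high is the barrier? How far does that number differ from level to level, with the structures left as they are? And what is the reaction energy at each level?

The level is B3LYP-D3(BJ)/def2-SVP in the gas phase and the energies are given in electronic energy, unless something else is named; a barrier is counted from the separated molecules. For the barrier, the calculation gives a 61.0 kcal/mol barrier in electronic energy above the separated molecules at B3LYP-D3(BJ)/def2-SVP in the gas phase. A single point on those structures brings a 67.2 kcal/mol barrier in electronic energy above the separated molecules at B3LYP/def2-SVP//B3LYP-D3(BJ)/def2-SVP in the gas phase. The remaining single point brings a 70.4 kcal/mol barrier in electronic energy above the separated molecules at M06-2X/def2-TZVP//B3LYP-D3(BJ)/def2-SVP in the gas phase.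

Now the two sides of the equation, with the same structures in use. The starting figure is a reaction energy in electronic energy between the separate, relaxed molecules of the two sides at B3LYP-D3(BJ)/def2-SVP in the gas phase that comes to 1.0 kcal/mol. Next in line stands a reaction energy in electronic energy between the separate, relaxed molecules of the two sides at B3LYP/def2-SVP//B3LYP-D3(BJ)/def2-SVP in the gas phase that comes to -0.3 kcal/mol. The remaining entry is a reaction energy in electronic energy between the separate, relaxed molecules of the two sides at M06-2X/def2-TZVP//B3LYP-D3(BJ)/def2-SVP in the gas phase that comes to -0.8 kcal/mol.

That leaves the shifts in the barrier, taken in the same order of levels. At B3LYP-D3(BJ)/def2-SVP, in electronic energy, the D3(BJ) dispersion term lowers the barrier, counted from the separated molecules, by 6.2 kcal/mol. For the remaining single point, in electronic energy in the gas phase, the change from B3LYP-D3(BJ)/def2-SVP to M06-2X/def2-TZVP//B3LYP-D3(BJ)/def2-SVP raises the barrier, counted from the separated molecules, by 9.4 kcal/mol.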